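`C[O:6][CH:2](N)/[N:5]=[CH:1]\C`

C1-O6 to make, C2-O6 to break: `C[O:6][CH:2](N)/[N:5]=[CH:1]\C>>C[O:6][CH:1](C)/[N:5]=[CH:2]/N`. A class means here the same pattern of bonds that form, break or change their order, between the same elements; its members are steps of two public data sets, computed anew.

Reading the labels of the reactant `C/[CH:1]=[N:5]\[CH:2](N)[O:6]C`, an open-chain imine, atom by atom. C1 carries a methyl group and one hydrogen, and it has a double bond to N5. N5 carries no hydrogen and has a single bond to C2. C2 is a saturated carbon with four different neighbours: N5, the nitrogen of an amino group, O6 and one hydrogen. O6 is the oxygen of a methoxy group, and its methyl stays on it from start to finish. As drawn, the methyl group on C1 and the atom C2 stand on the same side of the double bond, and C2 has no stereo mark.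

Four bonds are involved, and they all lie among C1, N5, C2 and O6. C1-O6 forms and C2-O6 breaks, which hands the methoxy group from C2 over to C1. C1-N5 drops to a single bond and C2-N5 rises to a double bond. No hydrogen changes place, the amino group and both methyl groups stay where they are, and reactant and product are isomers. At the saddle point the reacting atoms form a ring of four atoms: C1, N5, C2 and O6.

The product `C[O:6][CH:1](C)/[N:5]=[CH:2]/N` is an amidine. C1 now bears the methoxy group, its methyl group and its hydrogen, and C2 bears the amino group and its hydrogen. As drawn, C1 and the amino group stand on opposite sides of the new double bond.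

On geometries from B3LYP-D3(BJ)/def2-SVP throughout: electronic energies in the gas phase, with barriers from the minimum at the reactant end of the path. From B3LYP/def2-SVP to B3LYP-D3(BJ)/def2-SVP this step's barrier goes from 43.7 kcal/mol to 43.4 kcal/mol: by -0.3 kcal/mol. For that change the class's median is -0.7 kcal/mol over 72 steps computed alike; eight of ten lie between -1.3 kcal/mol and -0.2 kcal/mol; this step lies inside that span. Add the class's median to a barrier at B3LYP/def2-SVP: in eight of ten or more of these steps the sum lay within 0.6 kcal/mol of the barrier at B3LYP-D3(BJ)/def2-SVP; on a next step of the class allow for as much. For this step the sum is 43.0 kcal/mol and the barrier at B3LYP-D3(BJ)/def2-SVP 43.4 kcal/mol: 0.4 kcal/mol apart, within the allowance; with nothing added the two barriers lie 0.3 kcal/mol apart; this step is one of the 72 steps counted.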